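An isopropyl group sits on one terminal nitrogen of the azide, and the two carbons of the alkyne triple bond carry a methyl group and a bromine atom, one each, as drawn in `CC(C)[N:5]=[N+:2]=[N-:8].C[C:1]#[C:3]Br>>CC(C)[n:5]1[n:2][n:8][c:3](Br)[c:1]1C`. The step drawn here, read from left to right, is a 1,3-dipolar cycloaddition of an azide to an alkyne. The azide is an open chain of three nitrogen atoms, N5, N2 and N8, with N5 as the isopropyl-bearing end, a formal positive charge on the central N2 and a formal negative charge on the free end N8. In the alkyne, the methyl group stands on C1 and the bromine atom on C3, and C1-C3 is the triple bond. Two bonds form, N5-C1 and N8-C3, and each joins an end of the nitrogen chain to a carbon of the triple bond. These new bonds close a five-membered ring of three nitrogen and two carbon atoms, in which N5 has three neighbours and the product carries no formal charge. No structure was relaxed in a solvent model: each such model acts on the gas-phase geometries as they are; one level serves throughout, B3LYP-D3(BJ)/def2-SVP, and the energies are electronic; barriers are heights above the separated molecules. The barrier of this step is 16.7 kcal/mol in a conductor-like polarizable continuum model of acetonitrile, 15.7 kcal/mol in the SMD (solvation model based on density) continuum model of acetonitrile; the shift with the change of model is -1.0 kcal/mol. Among the steps counted for the class, 465 in all, the median of the shifts is -1.1 kcal/mol, and -1.3 kcal/mol to -0.8 kcal/mol is the span of eight in ten; this step belongs to those counted and lies within that span. When a further step of the class is taken up, take 1.1 kcal/mol off the value in the conductor-like model of acetonitrile, and the result estimates that step's barrier in the SMD model of acetonitrile, the margin being 0.3 kcal/mol (so far does the span reach from its median); the margin takes up the spread of the shift: how near a continuum model comes to a real solvent is another matter. For the step at hand, 16.7 kcal/mol less 1.1 kcal/mol gives 15.6 kcal/mol, and the calculation in the SMD model of acetonitrile has 15.7 kcal/mol; the two lie 0.1 kcal/mol apart, inside the margin; had nothing been taken off, 1.0 kcal/mol would lie between the two.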